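The forecaster's first thought on seeing the structures was of which atoms would meet. The drawn step is `CC(=O)[C:6]#[N+:8][S-:2].CC[C:1]#[C:9]C(=O)OC>>CC[c:1]1[s:2][n:8][c:6](C(C)=O)[c:9]1C(=O)OC`. The step drawn here, read from left to right, is a 1,3-dipolar cycloaddition of a nitrile sulfide to an alkyne. Partner A is `CC(=O)[C:6]#[N+:8][S-:2]`, which bears S2, C6 and N8, and partner B is `CC[C:1]#[C:9]C(=O)OC`, which bears C1 and C9. On the left, C6, N8 and S2 stand in one chain. C6 carries the acetyl group, C9 the ester group and C1 the ethyl group. Two bonds form, C6-C9 and S2-C1. The product is a five-membered ring.

The forecaster reasoned that no bond would break outright in this step. It expected the pi systems of both partners to be redistributed into the ring. The forecaster concluded that the step should be strongly exothermic. A step of that kind should reach its transition state early, with the geometry still close to the separated reactants. The forecaster judged that the acetyl group and the ester made both partners electron-poor. That mismatch should raise the barrier somewhat. The forecaster reasoned that closing the ring should keep the barrier from climbing much further. For the lengths, the forecaster reasoned that sulfur was large and formed long bonds. It expected C6-C9 to be fairly short at the transition state. It expected S2-C1 to be considerably longer.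

What has to be known first is what kind of path connects the two ends. The path has a single stage, and its saddle point has a single imaginary frequency of 335i cm-1.

How long is the carbon-carbon contact at that saddle point? The optimised structure has C6-C9 at 2.28 Å at the transition state. The forecast of 2.25 Å for C6-C9 came out 0.03 Å too short, which counts as a hit. The finished bond stands at C6-C9 at 1.44 Å at the product end of the path. The sulfur side needs the same check, and the calculation places S2-C1 at 2.76 Å at the transition state. The forecast of 2.60 Å for S2-C1 came out 0.16 Å too short. In the product there is S2-C1 at 1.73 Å at the product end of the path.

Lengths alone leave open how much of each bond exists, and a sceptic wants a measure of that. Here by bond order is meant the Wiberg bond order in the IAO basis, by charge the IAO charge, at B3LYP-D3(BJ)/def2-SVP. The saddle point has a C6-C9 bond order of 0.22 at the transition state and an S2-C1 bond order of 0.22. What of the two bonds whose order has to go down? There the same structure has a C6-N8 bond order of 2.20 and a C9-C1 bond order of 2.49. How far has the step come overall? On average the two forming bonds stand at 18% of their change in bond order, with a synchronicity of 0.99 at the transition state. The blind forecast that the transition state would be early holds: the saddle point is early.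

That leaves the energies, and they need a stated convention: barriers are counted from the complex of the two partners; unless something else is named they are given in electronic energy, in the gas phase, at ωB97M-V/def2-TZVP//B3LYP-D3(BJ)/def2-SVP. What does it cost to bring the partners into their saddle-point shapes? The electronic distortion energy of partner B at B3LYP-D3(BJ)/def2-SVP in the gas phase, 9.3 kcal/mol, is smaller than that of partner A, 12.7 kcal/mol. Against that cost stands an electronic interaction energy of -19.2 kcal/mol between the two distorted partners at the transition state at B3LYP-D3(BJ)/def2-SVP in the gas phase. What does the whole step release? The calculation gives a reaction energy of -84.8 kcal/mol in electronic energy between the minima at the two ends of the path at ωB97M-V/def2-TZVP//B3LYP-D3(BJ)/def2-SVP in the gas phase.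

How high is the pass itself? One figure is a 2.9 kcal/mol barrier in electronic energy above the separated molecules at B3LYP-D3(BJ)/def2-SVP in the gas phase. The figure that answers the question is a 14.2 kcal/mol barrier in electronic energy above the complex of the two partners at ωB97M-V/def2-TZVP//B3LYP-D3(BJ)/def2-SVP in the gas phase. The blind forecast of 14.0 kcal/mol for the barrier in electronic energy above the complex of the two partners at ωB97M-V/def2-TZVP//B3LYP-D3(BJ)/def2-SVP in the gas phase came out 0.2 kcal/mol too low, which counts as a hit.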